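Nitrone plus fluorinated alkene, notes for later. The nitrone `C=CC[N+:9](=[CH2:7])[O-:8]` has an allyl group on N9, and N9 also holds O8 and the methylene carbon C7. As drawn, N9 bears the formal positive charge and O8 the formal negative one, with a double bond between C7 and N9. C7 carries two hydrogens and no other group. The alkene `FC(F)(F)C(F)(F)[CH:4]=[CH2:5]` has a pentafluoroethyl group on C4, so C4 keeps one hydrogen, and its neighbour C5 is a methylene end. The group's carbon next to C4 carries two fluorines, and its terminal carbon carries three.

The whole step as drawn is `C=CC[N+:9](=[CH2:7])[O-:8].FC(F)(F)C(F)(F)[CH:4]=[CH2:5]>>C=CC[N:9]1[CH2:7][CH2:5][C@H:4](C(F)(F)C(F)(F)F)[O:8]1`. Now read the two sides against each other. C7 ends up bonded to C5, and O8 ends up bonded to C4. So C7-C5 forms and O8-C4 forms: two new bonds, one at each end of the nitrone unit. C7-N9 drops to a single bond, and C5-C4 drops to a single bond. Walk around the product: N9, C7, C5, C4, O8 and back to N9, a ring of five atoms with nitrogen and oxygen as neighbours. The formal charges are gone from the product, and N9 has three single bonds, to the allyl group, C7 and O8. The methylene ends pair up, so the pentafluoroethyl group lands on the ring carbon beside O8, and C5 stands between C4 and C7. C4 is a stereocentre in the product, drawn with one configuration. The allyl double bond is drawn the same on both sides and takes no part. The calculated transition state is exo, and at it the reacting atoms form a ring of five atoms.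

Energies are electronic, at B3LYP-D3(BJ)/def2-SVP; the barrier is counted from the complex of the two partners; each number in a solvent rests on single points at the gas-phase geometries and is set against the gas phase; 0.5 kcal/mol or less counts as about the same. For this ring closure the calculation gives a barrier of 10.4 kcal/mol in the gas phase. C5 is the carbon that meets C7. The conductor-like model raises the barrier by 0.6 kcal/mol in acetonitrile and raises it by 0.3 kcal/mol in toluene: the second counts as about the same as in the gas phase. C4 is the carbon that meets O8. SMD lowers the barrier by 0.3 kcal/mol in acetonitrile and lowers it by 0.2 kcal/mol in toluene: both count as about the same as in the gas phase. N9 keeps its allyl group on both sides. The two continuum models part most for acetonitrile: SMD gives a barrier 0.9 kcal/mol lower than the conductor-like model. Charges are IAO charges. The labelled atoms are C7, N9 and O8 of the nitrone unit and C4 and C5 of the alkene unit: C7-C5 and O8-C4 form, C7-N9 and C5-C4 each drop to a single bond, and N9-O8 is drawn single on both sides. At the transition state the labelled atoms bear 0.23 e less charge, signs aside, than at the reactant end of the path. Of every 100 steps computed alike whose labelled atoms bear over 0.10 e less charge, signs aside, at the transition state, acetonitrile in the conductor-like model lowers the barrier in 31, leaves it about the same in 36 and raises it in 33: this step is one of the 33 with the higher barrier; in SMD acetonitrile leaves this step's barrier about the same.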